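`C=[C:7](C)[CH2:2][CH:4](O)[CH:9]=O`

On C4 sit a hydroxyl group and the aldehyde carbon C9, and next to C4 stands the methylene carbon C2. That methylene links C4 to C7, which carries a methyl group and a doubly bonded methylene end.

The reaction as drawn is `C=[C:7](C)[CH2:2][CH:4](O)[CH:9]=O>>O[CH:4]=[CH2:2].C=[C:7](C)[CH:9]=O`. C7-C9 forms, C4-C9 breaks, C2-C7 breaks, and C4-C2 rises to a double bond. The hydroxyl group stays on C4 in `[CH2:2]=[CH:4]O`, and C9 stands on C7 in `C=[C:7](C)[CH:9]=O`. The reacting atoms C2, C4, C9 and C7 form a ring of four atoms at the transition state.

From the structures alone, the forecaster reasoned that a shift across so narrow a cyclic array would be orbital-unfavourable. It expected the barrier to stand above those of six-centre pericyclic shifts. The forecaster judged that the hydroxyl group and the conjugation at C7 would lower that cost only in part.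

The forecaster mistook C2-C7 for the weakest participant, though this bond to a vinylic carbon is stronger than C4-C9, and so reasoned that C2-C7 should stretch first. It expected C7-C9 to form only once C9 had been pulled off C4. The forecaster concluded that the path would run in two stages through one saddle. The forecaster argued that much bond breaking would have to come before the favourable bonds were made; it expected a central transition state.

The path of the calculation comes next. Barriers are counted from the minimum at the reactant end of the path; unless something else is named they are given in electronic energy, in the gas phase, at B3LYP-D3(BJ)/def2-SVP. Bond orders are Wiberg bond orders in the IAO basis.

C7-C9 is the bond to look at on the climb. 27% into the stretch of the path in which the bonds change, the electronic energy at B3LYP-D3(BJ)/def2-SVP in the gas phase stands at 66.1 kcal/mol above the minimum at the reactant end of the path; C7-C9 is 1.82 Å long (bond order 0.42), C4-C9 is 1.57 Å long (0.89), C2-C7 is 1.71 Å long (0.80). The forecast that C7-C9 would form only once C9 had been pulled off C4 does not hold.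

Where does the transition state lie? The transition state comes at 46% of the stretch of the path in which the bonds change. Regarding its position, the blind forecast that the transition state would be central holds: the three forming and breaking bonds have made 50% of their change in bond order at the transition state, on average: by that measure (under 40% early, over 60% late) it is central; where it lies on the way, in per cent of the stretch, is another measure.

How high is the saddle? The calculation reaches a barrier of 84.5 kcal/mol in electronic energy above the minimum at the reactant end of the path at ωB97M-V/def2-TZVP//B3LYP-D3(BJ)/def2-SVP in the gas phase. The path itself carries a barrier of 79.8 kcal/mol in electronic energy above the minimum at the reactant end of the path at B3LYP-D3(BJ)/def2-SVP in the gas phase. The blind forecast of 58.0 kcal/mol for the barrier in electronic energy above the minimum at the reactant end of the path at B3LYP-D3(BJ)/def2-SVP in the gas phase lies 21.8 kcal/mol under the calculated value.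

Do the bonds change together or one after the other? Along the path C4-C9 lags behind C7-C9. As to the sequence, the blind forecast that C2-C7 would change before C7-C9 along the path has the numbers leaning against it: they put C7-C9 ahead, though not by enough on every measure for a firm call. The forecast that the path would run in two stages does not hold: the path has a single stage.

Now attention turns to C4-C9 and C2-C7, the two bonds that break. 98% into the stretch of the path in which the bonds change, the electronic energy at B3LYP-D3(BJ)/def2-SVP in the gas phase stands at 36.3 kcal/mol above the minimum at the reactant end of the path; C7-C9 is 1.50 Å long (bond order 1.00), C4-C9 is 2.35 Å long (0.08), C2-C7 is 2.47 Å long (0.04).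

At 98% of that stretch the path is not yet at its end: the energy there lies 24.7 kcal/mol above the minimum at the product end of the path. The step has a reaction energy of 11.6 kcal/mol in electronic energy between the minima at the two ends of the path at B3LYP-D3(BJ)/def2-SVP in the gas phase.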